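Student: What happens, bond by bond, in `C1CC[Se:7]C1.C[C:6](=[O:8])[O:2][OH:9]>>C1CC[Se:7](=[O:9])C1.C[C:6]([OH:8])=[O:2]`?

Tutor: Start with one pointed question: as O9 moves onto Se7, which of its two bonds changes sooner, O9-O2 or O9-H9?

As drawn, from left to right, this step is an oxidation of a selenide to the selenoxide by a peracid.

Partner A is `C1CC[Se:7]C1`, which bears Se7, and partner B is `C[C:6](=[O:8])[O:2][OH:9]`, which bears H9, O2, C6, O8 and O9. Read the drawing before anything else. The first molecule is a five-membered ring of four carbons and one selenium, and Se7 is bonded to two ring carbons. In the second, O9 stands between O2 and H9, while C6 carries O2, O8 and a methyl group.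

Two bonds form, Se7-O9 and H9-O8, and two break, O9-H9 and O9-O2. So O9 ends on Se7, and H9 ends on O8. At the carbon end, O2-C6 gains double-bond character and C6-O8 drops to a single bond. Does all of this happen in one passage, or does an intermediate lie on the way?

Now look at the saddle point. The optimised structure has lengths of 2.31 Å for Se7-O9 and 1.73 Å for H9-O8 and 1.00 Å for O9-H9 and 1.78 Å for O9-O2 at the transition state. For comparison, O9-O2 starts from an O9-O2 distance of 1.43 Å at the reactant end of the path, and O9-H9 starts from an O9-H9 distance of 1.00 Å.

How far has each bond come? The charges are IAO charges and the bond orders are of Wiberg's kind, in the IAO basis, at B3LYP-D3(BJ)/def2-SVP. Se7-O9 has covered 32% of the way to its product bond order at the transition state, and O9-O2 has covered 43% of the way to its product bond order. H9-O8 has covered 18% of the way to its product bond order, and O9-H9 has covered 2% of the way to its product bond order. That brings us to the opening question: along the path O9-O2 changes before O9-H9. And the hydrogen? Along the path H9-O8 and O9-H9 change together. The path has a single stage. The four forming and breaking bonds have made 24% of their change in bond order on average at the transition state, and this is an early transition state.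

Which partner gives up electrons on the way to this point? Partner A has given up 0.40 e of charge at the transition state, and partner B has taken up 0.40 e of charge at the transition state. On the atom that receives the oxygen, the calculation has 0.10 e on Se7 at the reactant end of the path and 0.38 e on Se7 at the transition state.

What does it cost to bend each partner into shape? The level here is PBE0-D3(BJ)/def2-TZVP//B3LYP-D3(BJ)/def2-SVP in the gas phase and the kind of energy electronic energy, save where another is named; a barrier is measured from the complex of the two partners. The electronic distortion energy of partner B at B3LYP-D3(BJ)/def2-SVP in the gas phase, 21.0 kcal/mol, is larger than that of partner A, 0.5 kcal/mol. Set against that cost stands an electronic interaction energy of -20.7 kcal/mol between the two distorted partners at the transition state at B3LYP-D3(BJ)/def2-SVP in the gas phase.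

How high is the climb, then? The calculation gives a barrier of 11.1 kcal/mol at PBE0-D3(BJ)/def2-TZVP//B3LYP-D3(BJ)/def2-SVP in the gas phase, in electronic energy, above the complex of the two partners.

And where does the step end? The path closes with a -41.5 kcal/mol reaction energy at PBE0-D3(BJ)/def2-TZVP//B3LYP-D3(BJ)/def2-SVP in the gas phase, in electronic energy, between the minima at the two ends of the path.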